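In `FC(F)(F)[C:7]#[N+:8][O-:6].FC(F)[C:2]1=[CH:5]CCCC1>>FC(F)[C@:2]12CCCC[C@H:5]1[O:6][N:8]=[C:7]2C(F)(F)F`, a trifluoromethyl group sits on C7, the carbon end of the chain of C7, N8 and O6, where N8 carries the positive formal charge and O6 the negative one. On the alkene, a difluoromethyl group sits on C2, one carbon of the ring double bond, and C2 bears no hydrogen; C5, the other carbon of that double bond, bears one hydrogen. Both alkene carbons belong to a six-membered carbon ring. As drawn, from left to right, this step is a 1,3-dipolar cycloaddition of a nitrile oxide to an alkene. As drawn, C7-C2 forms and O6-C5 forms. C2-C5 drops to a single bond, and the triple bond C7-N8 becomes a double bond. The product holds a new five-membered ring of C2, C5, O6, N8 and C7, fused to the six-membered ring at C2-C5. At the saddle point the reacting atoms form a ring of five atoms. The saddle point and the minima on both sides were optimised at B3LYP-D3(BJ)/def2-SVP; each further level below is a single point on those geometries.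

What barrier does the step have, and how far does that number differ from one level to another? What reaction energy stands beside it at each level? For the energies, here the level is B3LYP-D3(BJ)/def2-SVP in the gas phase, energies are told in electronic energy and a barrier is measured from the separated molecules, save where something else is named. The optimisation level itself returns a barrier that comes to 7.7 kcal/mol in electronic energy above the separated molecules at B3LYP-D3(BJ)/def2-SVP in the gas phase. For the step as a whole it yields a reaction energy of -49.1 kcal/mol in electronic energy between the separate, relaxed molecules of the two sides at B3LYP-D3(BJ)/def2-SVP in the gas phase.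

The first single point keeps the basis set of the optimisation and delivers a barrier that comes to 16.9 kcal/mol in electronic energy above the separated molecules at B3LYP/def2-SVP//B3LYP-D3(BJ)/def2-SVP in the gas phase. How far does this lie from the value of the optimisation level? From B3LYP-D3(BJ)/def2-SVP to B3LYP/def2-SVP//B3LYP-D3(BJ)/def2-SVP the barrier, counted from the separated molecules, rises by 9.2 kcal/mol; both barriers are in electronic energy in the gas phase. The account of the whole step is a reaction energy of -39.5 kcal/mol in electronic energy between the separate, relaxed molecules of the two sides at B3LYP/def2-SVP//B3LYP-D3(BJ)/def2-SVP in the gas phase.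

A change of basis set leads to the second single point, with a barrier that comes to 14.9 kcal/mol in electronic energy above the separated molecules at B3LYP/6-31G(d)//B3LYP-D3(BJ)/def2-SVP in the gas phase. From B3LYP-D3(BJ)/def2-SVP to B3LYP/6-31G(d)//B3LYP-D3(BJ)/def2-SVP the barrier, counted from the separated molecules, rises by 7.2 kcal/mol; both barriers are in electronic energy in the gas phase. The whole step there carries a reaction energy of -42.9 kcal/mol in electronic energy between the separate, relaxed molecules of the two sides at B3LYP/6-31G(d)//B3LYP-D3(BJ)/def2-SVP in the gas phase.

The third single point keeps this basis set under another functional and returns a barrier that comes to 11.4 kcal/mol in electronic energy above the separated molecules at M06-2X/6-31G(d)//B3LYP-D3(BJ)/def2-SVP in the gas phase. From B3LYP-D3(BJ)/def2-SVP to M06-2X/6-31G(d)//B3LYP-D3(BJ)/def2-SVP the barrier, counted from the separated molecules, rises by 3.7 kcal/mol; both barriers are in electronic energy in the gas phase. For the whole step it yields a reaction energy of -60.5 kcal/mol in electronic energy between the separate, relaxed molecules of the two sides at M06-2X/6-31G(d)//B3LYP-D3(BJ)/def2-SVP in the gas phase.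

The fourth single point differs in functional and basis set alike and presents a barrier that comes to 14.1 kcal/mol in electronic energy above the separated molecules at ωB97X-D/6-311+G(d,p)//B3LYP-D3(BJ)/def2-SVP in the gas phase. From B3LYP-D3(BJ)/def2-SVP to ωB97X-D/6-311+G(d,p)//B3LYP-D3(BJ)/def2-SVP the barrier, counted from the separated molecules, rises by 6.4 kcal/mol; both barriers are in electronic energy in the gas phase. The whole step, finally, carries a reaction energy of -51.3 kcal/mol in electronic energy between the separate, relaxed molecules of the two sides at ωB97X-D/6-311+G(d,p)//B3LYP-D3(BJ)/def2-SVP in the gas phase.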